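The question is how high the barrier of one saddle point is, and how its value depends on the level of theory that supplies the energy.

The first partner is `c1csc([C:1]#[N+:2][O-:3])c1`. A thiophene ring sits on C1, C1 is triply bonded to N2, and N2, with a formal positive charge, carries O3, with a formal negative charge. The second partner is `C[C:9]#[C:4]C`, where C9 and C4 share a triple bond and each carries one methyl group.

The whole step, as drawn, is `c1csc([C:1]#[N+:2][O-:3])c1.C[C:9]#[C:4]C>>C[c:9]1[c:1](-c2cccs2)[n:2][o:3][c:4]1C`.

Reading across the arrow, two bonds form, C1-C9 and O3-C4, and a ring of five atoms closes. The thiophene ring stays on C1, and the two methyl groups stay on C9 and C4. The step drawn here, read from left to right, is a 1,3-dipolar cycloaddition of a nitrile oxide to an alkyne.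

Two questions are open. How high is the barrier for this step, and how far does that figure move when other levels are applied to the same geometries?

What follows is electronic energy at ωB97M-V/def2-TZVP on geometries from B3LYP-D3(BJ)/def2-SVP in the gas phase, with each barrier counted from the complex of the two partners, wherever nothing else is named. The calculation gives the step a 21.0 kcal/mol barrier at ωB97M-V/def2-TZVP//B3LYP-D3(BJ)/def2-SVP in the gas phase, in electronic energy, above the complex of the two partners.

Now for the level of theory: with the saddle point and the minima on both sides kept as optimised at B3LYP-D3(BJ)/def2-SVP, the barrier in electronic energy above the complex of the two partners in the gas phase comes to 19.0 kcal/mol at B3LYP-D3(BJ)/def2-SVP, 18.2 kcal/mol at B3LYP/6-31G(d), 19.3 kcal/mol at PBE0-D3(BJ)/def2-TZVP and 21.0 kcal/mol at ωB97M-V/def2-TZVP. The natural reference for each of these values is the level that produced the geometries. Taking the smallest basis of the series as the first comparison, in electronic energy in the gas phase, the change from B3LYP-D3(BJ)/def2-SVP to B3LYP/6-31G(d)//B3LYP-D3(BJ)/def2-SVP moves the barrier, counted from the complex of the two partners, by 0.8 kcal/mol: the two values count as about the same (this shift includes the effect of dropping the dispersion correction). Beside it stands the second comparison, where in electronic energy in the gas phase, the change from B3LYP-D3(BJ)/def2-SVP to PBE0-D3(BJ)/def2-TZVP//B3LYP-D3(BJ)/def2-SVP moves the barrier, counted from the complex of the two partners, by 0.3 kcal/mol: the two values count as about the same.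

What remains is where the step leads, from the two partners to the finished ring.

The path shows a -71.7 kcal/mol reaction energy at B3LYP-D3(BJ)/def2-SVP in the gas phase, in electronic energy, between the minima at the two ends of the path. The step has a -78.2 kcal/mol reaction energy at ωB97M-V/def2-TZVP//B3LYP-D3(BJ)/def2-SVP in the gas phase, in electronic energy, between the minima at the two ends of the path.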